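In the reaction below, the reacting atoms run from a carbon that bears a para-nitrophenyl group to an alkyne carbon that bears one hydrogen: `O=[N+]([O-])c1ccc(/[CH:6]=[CH:3]\[O:5][CH2:2][C:1]#[CH:9])cc1>>O=[N+]([O-])c1ccc([C@H:6]([CH:9]=[C:1]=[CH2:2])[CH:3]=[O:5])cc1`. As drawn, from left to right, this step is a propargyl Claisen-type [3,3]-sigmatropic rearrangement to an allene.

The reactant is an aryl-substituted enol ether of propargyl alcohol, and its reacting atoms are connected in the order C6, C3, O5, C2, C1, C9. C6 and C3 are joined by a double bond, and each carries one hydrogen. C6 also carries the benzene ring, whose nitro group stands para to the point of attachment. C3 carries O5, the ether oxygen, which links it to C2. C2 is a methylene carbon and stands next to the alkyne. C1 is the inner alkyne carbon, with no hydrogen, and C9 is the outer one, with one hydrogen. No further substituent stands on any of these atoms.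

The product combines an aldehyde and an allene on a single carbon. C6 is now a saturated carbon with four different neighbours: one hydrogen, the benzene ring, C3 and C9. C3 and O5 make up the formyl group. C9, C1 and C2 make up the allene, with C2 as its methylene end.

Between these two structures, C6-C9 is the new bond, and it joins the aryl-bearing carbon to the outer alkyne carbon. O5-C2 breaks, which parts the oxygen from the methylene carbon. The other four bonds among these atoms change order as drawn. C3-O5 rises to a double bond and becomes the carbonyl group of the aldehyde. C6-C3 drops to a single bond. C2-C1 rises to a double bond. C1-C9 drops from a triple bond to a double bond. Every hydrogen stays on its carbon: C6, C3 and C9 keep one each, and C2 keeps two. The para-nitrophenyl group stays on C6 throughout the step. At the saddle point the reacting atoms form a ring of six atoms: C6, C3, O5, C2, C1 and C9.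

How far a bond has come means the share that it has made of its change in Wiberg bond order between the path's two ends; energies are electronic, at B3LYP-D3(BJ)/def2-SVP, in the gas phase, counted from the minimum at the reactant end of the path. The step has a barrier of 28.3 kcal/mol and a reaction energy of -17.3 kcal/mol. The saddle point in numbers: C6-C9 2.35 Å (bond order 0.25) and O5-C2 1.92 Å (bond order 0.43). On the mean the two forming and breaking bonds have come 40% of their way at the saddle point; the 150 steps of its class computed alike show a median of 39%, eight of ten between 32% and 40%: this step lies at the upper edge of that span, within a point of its end. Of these steps the half with a reaction energy of -23.1 kcal/mol or under has its saddle points at a median of 37%, the other half at 40%: in this class the bonds have come less far at the saddle points of the more downhill steps; this step is of the less downhill half. Three classes computed alike, in the order of their median reaction energies, each with that median and with the median of how far the bonds have come at its saddle points: 731 steps of the kind a 1,3-dipolar cycloaddition of a nitrile sulfide to an alkene: -34.9 kcal/mol, 27%; this step's own class, 150 steps: -23.1 kcal/mol, 39%; 55 steps of the kind a [3,3]-sigmatropic shift of an allylic azide (Winstein rearrangement): +3.5 kcal/mol, 52%. On a next step of this step's class allow for 7 points to either side of the class's median: eight of ten or more of its steps lie within that; less far the more downhill that next step is. At the more reliable ωB97M-V/def2-TZVP the median reaction energy for the 1,3-dipolar cycloaddition of a nitrile sulfide to an alkene would be about -45 kcal/mol in place of -34.9 kcal/mol.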